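Which groups sit on or next to the reacting atoms? The drawing answers: `C1(Cc2nn(c(OC[CH:6]=[CH2:8])[c:4]2)-c2ncccc2)CCCCC1>>[CH2:8][C@H:6]1COc2n(nc([c:4]21)CC1CCCCC1)-c1ccccn1`. C4 is the radical carbon of a pyrazole ring. One ring neighbour of C4 bears the cyclohexylmethyl group, and the other bears the oxygen of the allyl ether. The nitrogen beside that oxygen-bearing carbon carries a pyridyl group. C6 is the inner alkene carbon of the allyl group, and C8 is its terminal methylene.

Which bonds change? The C6-C4 bond forms, and C8-C6 becomes a single bond, leaving a radical on C8. In kind, the step is an attack of an aryl radical on an allyl group that closes a five-membered ring.

How hard should this closure be, judged from the structures alone? The forecaster argued that an aryl-type sigma radical would be very reactive. Trading an alkene pi bond for a carbon-carbon sigma bond should release much energy, so the transition state should be early. The forecaster reasoned that the wider exterior angles of the pyrazole ring would turn the radical orbital away from the tether. The tether would have to bend to bring C6 within reach, and that should raise the barrier somewhat over the benzene analogue. The forecaster pictured a forming bond typical of early additions of reactive carbon radicals, perhaps slightly stretched by the ring constraint.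

How long are the changing bonds at the transition state? The computed structure has C6-C4 of length 2.30 Å at the saddle point, beside C8-C6 measuring 1.35 Å in the transition state. The guess of 2.27 Å for C6-C4 proved 0.03 Å too short. For comparison, the computation returns C8-C6 measuring 1.32 Å at the path's start, and the two bonds of the new ring carbon appear as C8-C6 at 1.48 Å at the end of the path and C6-C4 at 1.51 Å at the path's product end.

What is the barrier? Values are gas-phase electronic energy, counted from the minimum at the start of the path. The source of both geometries and energies is a neural network potential named OrbMol v2. The closure faces a 5.3 kcal/mol barrier. The blind forecast of 7.5 kcal/mol for the barrier turned out 2.2 kcal/mol too high. The path was followed from one starting conformer.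

Where does the step end? The calculation places it at a -31.8 kcal/mol reaction energy between the minima at either end. The potential aims to copy ωB97M-V/def2-TZVPD.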